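`CC[C:8]1=[CH:6][CH:7]=[CH:9]C1.O=C[C:2](Cl)=[CH2:4]`

One position varies in this series: the group on C8 of a five-membered ring diene, where ethyl, methyl, methoxy and chloro are tried in turn. The four dienes are `CC[C:8]1=[CH:6][CH:7]=[CH:9]C1`, `CC1=CC=CC1`, `COC1=CC=CC1` and `ClC1=CC=CC1`. Each meets the same second reactant, `[CH2:4]=[C:2](Cl)C=O`, whose alkene carbon C2 carries a chlorine and the aldehyde group, and whose other alkene carbon C4 is a methylene end.

All four members share one bond change. Two bonds form, C8-C4 and C9-C2, and the reacting atoms form a ring of six atoms at the transition state. In the drawn product, C6-C7 rises to a double bond, while C8-C6, C7-C9 and C4-C2 each drop to a single bond. As drawn for the ethyl member, the whole change is `CC[C:8]1=[CH:6][CH:7]=[CH:9]C1.O=C[C:2](Cl)=[CH2:4]>>CC[C@@:8]12C[C@@H:9]([CH:7]=[CH:6]1)[C@:2](Cl)(C=O)[CH2:4]2`. The ring carbon that bears no label stays bonded to C8 and C9 and ends up as a one-carbon bridge between them.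

What differs sits directly on a reacting atom. C8 is the diene end that takes up C4, and C9, the other diene end, carries a hydrogen in every member. The drawn structures therefore pair a substituted diene end with the methylene end, and a hydrogen-bearing diene end with the carbon that holds chlorine and the aldehyde group. By the atom bound to C8, the members fall into three groups: carbon in the ethyl and methyl members, oxygen in the methoxy member, and chlorine in the chloro member. The ethyl group extends the methyl group by one methylene unit beyond the atom on C8. In the methoxy member, a methyl group stands on the oxygen, and in the chloro member the chlorine is the whole group. The reactant that holds C2 and C4 stays the same throughout, so all the variation between the members lies in this one group.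

Several questions are open. How high is the barrier for each group? Do the two members with carbon on C8 stay close to each other? Which other quantity changes from member to member along with the barrier? How far has each new bond come when the transition state is reached?

Energies enter here. The level is ωB97M-V/def2-TZVP//B3LYP-D3(BJ)/def2-SVP in the gas phase and the energies are given in electronic energy, unless something else is named; a barrier is counted from the separated molecules. For these four additions, in rising order of the barrier in electronic energy above the separated molecules at ωB97M-V/def2-TZVP//B3LYP-D3(BJ)/def2-SVP in the gas phase: the ethyl member, 10.2 kcal/mol, and the methyl member, 10.3 kcal/mol, about the same; the chloro member, 11.5 kcal/mol, and the methoxy member, 12.1 kcal/mol, about the same. The span of the series comes to a range of 1.9 kcal/mol between the lowest and the highest value of the barrier in electronic energy above the separated molecules at ωB97M-V/def2-TZVP//B3LYP-D3(BJ)/def2-SVP in the gas phase in the series. A second figure for that span is a range of 2.2 kcal/mol between the lowest and the highest value of the barrier in electronic energy above the separated molecules at B3LYP-D3(BJ)/def2-SVP in the gas phase in the series.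

The first quantity to set beside the barriers is the energy of the whole step. On the product side, C8 carries the varied group and has four neighbours other than hydrogen, and the two new bonds stand in place of the alkene bond of the second reactant. Across the series, in rising order of the reaction energy in electronic energy between the separate, relaxed molecules of the two sides at ωB97M-V/def2-TZVP//B3LYP-D3(BJ)/def2-SVP in the gas phase: the chloro member, -32.6 kcal/mol, and the ethyl member, -31.7 kcal/mol, and the methyl member, -31.7 kcal/mol, about the same; the methoxy member, -28.6 kcal/mol.

The reaction energy speaks of the two ends of the step and leaves the transition state itself open. The group stands at C8 alone, so the two diene ends differ as drawn, and each new bond has to be asked about on its own. How far has each one come? The bond orders are of Wiberg's kind, in the IAO basis, at B3LYP-D3(BJ)/def2-SVP. The transition state is early in all four members.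

Start with the members that have carbon on C8. C8-C4 stands at 50% of its change in bond order at the transition state of the ethyl member, and C9-C2 stands at 20% of its change in bond order. For the methyl group, C8-C4 stands at 50% of its change in bond order at the transition state of the methyl member, and C9-C2 stands at 21% of its change in bond order. Oxygen comes next. C8-C4 stands at 51% of its change in bond order at the transition state of the methoxy member, and C9-C2 stands at 25% of its change in bond order. With chlorine on C8, C8-C4 stands at 49% of its change in bond order at the transition state of the chloro member, and C9-C2 stands at 21% of its change in bond order.

The two new bonds can also be read as a pair. On average the two forming bonds stand at 35% of their change in bond order at the transition state of the ethyl member, and on average the two forming bonds stand at 35% of their change in bond order at the transition state of the methyl member. For the two groups bound through another element, on average the two forming bonds stand at 38% of their change in bond order at the transition state of the methoxy member, and on average the two forming bonds stand at 35% of their change in bond order at the transition state of the chloro member.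

One question remains: how evenly do the two new bonds change in each member? Put on one scale, in rising order of the synchronicity at the transition state: the ethyl member, 0.58, and the methyl member, 0.58, and the chloro member, 0.60, about the same; the methoxy member, 0.66.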